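The six-membered ring of `O=[S@@:5]1[CH2:7][C:1](c2ccc(Br)cc2)=[CH:8][CH2:9][O:4]1` holds a sulfur atom, S5, which carries an exocyclic oxygen and is a stereocentre as drawn. S5 is bonded to the ring oxygen O4 on one side and to the methylene carbon C7 on the other. C7 is joined to C1, which bears the para-bromophenyl group and is double-bonded to C8. C8 carries only hydrogen beside its ring bonds and is joined to the second methylene carbon, C9, and C9 is bonded to O4. Each methylene carbon therefore sits next to the alkene on one side and next to a heteroatom of the sulfur-oxygen unit on the other. The reaction as drawn is `O=[S@@:5]1[CH2:7][C:1](c2ccc(Br)cc2)=[CH:8][CH2:9][O:4]1>>O=[S:5]=[O:4].Brc1ccc([C:1](=[CH2:7])[CH:8]=[CH2:9])cc1`. As drawn, from left to right, this step is a retro-hetero-Diels-Alder loss of sulfur dioxide from a sultine to a diene.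

Two bonds break, C7-S5 and C9-O4. C7-C1 rises to a double bond, C8-C9 rises to a double bond and C1-C8 drops to a single bond, which leaves the diene `[CH2:9]=[CH:8][C:1](=[CH2:7])c1ccc(Br)cc1`. O4-S5 rises to a double bond in `O=[S:5]=[O:4]`, where S5 keeps both of its oxygens. The aryl group stays on C1 throughout.

Open after the drawing are three matters: where along the path the transition state lies, how high the barrier is, and what lengths the two breaking bonds take there. What follows is electronic energy at B3LYP-D3(BJ)/def2-SVP in the gas phase wherever nothing else is named, with each barrier counted from the minimum at the reactant end of the path. The path computed for this step runs through the exo saddle point, though the endo one is lower in energy. By bond order is meant the Wiberg bond order in the IAO basis, by charge the IAO charge.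

The two bonds to watch are C7-S5 and C9-O4. At 26% of the stretch of the path in which the bonds change the electronic energy at B3LYP-D3(BJ)/def2-SVP in the gas phase is 15.9 kcal/mol above the minimum at the reactant end of the path, with C7-S5 at 2.19 Å (bond order 0.56), C9-O4 at 1.80 Å (0.61).

Where does the transition state lie? The transition state lies at 39% of the stretch of the path in which the bonds change. Judged by how far the bond changes have come, the transition state is central.

What lengths do C7-S5 and C9-O4 have at the saddle point? At 39% of the stretch of the path in which the bonds change the electronic energy at B3LYP-D3(BJ)/def2-SVP in the gas phase is 18.5 kcal/mol above the minimum at the reactant end of the path, with C7-S5 at 2.28 Å (bond order 0.43), C9-O4 at 1.99 Å (0.38).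

How high is the barrier to breaking C7-S5 and C9-O4? The calculation gives a barrier in electronic energy above the minimum at the reactant end of the path at B3LYP-D3(BJ)/def2-SVP in the gas phase that comes to 18.5 kcal/mol. Beside this barrier comes a barrier in electronic energy above the minimum at the reactant end of the path at ωB97M-V/def2-TZVP//B3LYP-D3(BJ)/def2-SVP in the gas phase that comes to 23.4 kcal/mol. The path has a single stage.

Beyond the saddle point the atoms to read remain C7, S5, C9 and O4. At 76% of the stretch of the path in which the bonds change the electronic energy at B3LYP-D3(BJ)/def2-SVP in the gas phase is 11.5 kcal/mol above the minimum at the reactant end of the path, with C7-S5 at 2.59 Å (bond order 0.16), C9-O4 at 2.49 Å (0.07). The point at 76% of that stretch is not the path's end: its energy stands 5.9 kcal/mol above the minimum at the product end of the path. The step as drawn has a 5.6 kcal/mol reaction energy in electronic energy between the minima at the two ends of the path at B3LYP-D3(BJ)/def2-SVP in the gas phase.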